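`Clc1cccc([N:4]=[N+:8]=[N-:6])c1.C[Se][CH:7]=[CH2:2]`

Which groups sit on the reacting atoms? In the azide, N4 carries a meta-chlorophenyl ring, N8 stands in the middle of the chain, and N6 carries no group. In the alkene, C7 bears selenium with its methyl group, and C2 is a bare methylene end. The step as drawn is `Clc1cccc([N:4]=[N+:8]=[N-:6])c1.C[Se][CH:7]=[CH2:2]>>C[Se][C@H:7]1[N:6]=[N:8][N:4](c2cccc(Cl)c2)[CH2:2]1`.

As drawn, from left to right, this step is a 1,3-dipolar cycloaddition of an azide to an alkene.

Which bonds change? Two new bonds form, N4-C2 and N6-C7, and the product holds a five-membered ring. C2-C7 drops to a single bond, and so does N4-N8.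

What might one guess from the structures alone? The forecaster reasoned that selenium on C7 would act as a pi donor and that this orientation of the azide would be the less favoured one. From the structures one would expect a barrier somewhat above that of an unsubstituted alkene with an aryl azide. The forecaster reasoned that trading two pi bonds for two sigma bonds should carry the reaction downhill; it thought the new ring and the lost delocalization of the azide would temper that.

How high is the climb? What follows is electronic energy at ωB97M-V/def2-TZVP on geometries from B3LYP-D3(BJ)/def2-SVP in the gas phase, with each barrier counted from the separated molecules, wherever nothing else is named. The calculation finds a barrier that comes to 21.0 kcal/mol above the separated molecules, in electronic energy at ωB97M-V/def2-TZVP//B3LYP-D3(BJ)/def2-SVP in the gas phase. The blind forecast of 22.0 kcal/mol for the barrier in electronic energy above the separated molecules at ωB97M-V/def2-TZVP//B3LYP-D3(BJ)/def2-SVP in the gas phase came out 1.0 kcal/mol too high, which counts as a hit.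

What does the same saddle point cost in other kinds of energy? Zero-point energy brings a barrier that comes to 21.9 kcal/mol above the separated molecules, in electronic energy with zero-point energy at ωB97M-V/def2-TZVP//B3LYP-D3(BJ)/def2-SVP in the gas phase. Enthalpy brings a barrier that comes to 21.6 kcal/mol above the separated molecules, in enthalpy at ωB97M-V/def2-TZVP//B3LYP-D3(BJ)/def2-SVP in the gas phase. Free energy brings a barrier that comes to 33.8 kcal/mol above the separated molecules, in free energy (harmonic, 1 atm) at ωB97M-V/def2-TZVP//B3LYP-D3(BJ)/def2-SVP in the gas phase. The barrier, counted from the separated molecules, rises by 12.8 kcal/mol when free energy (harmonic, 1 atm) takes the place of electronic energy at B3LYP-D3(BJ)/def2-SVP in the gas phase. With the low modes treated after Grimme, the picture holds a barrier that comes to 35.3 kcal/mol above the separated molecules, in free energy (low modes after Grimme, 1 atm) at ωB97M-V/def2-TZVP//B3LYP-D3(BJ)/def2-SVP in the gas phase.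

The standard state of a free energy for dissolved species is the reference concentration at which each species is counted. On that footing the harmonic treatment has a barrier that comes to 31.9 kcal/mol above the separated molecules, in free energy (harmonic, 1 M) at ωB97M-V/def2-TZVP//B3LYP-D3(BJ)/def2-SVP in the gas phase. The Grimme treatment on the same footing has a barrier that comes to 33.4 kcal/mol above the separated molecules, in free energy (low modes after Grimme, 1 M) at ωB97M-V/def2-TZVP//B3LYP-D3(BJ)/def2-SVP in the gas phase.

What do other levels make of the same geometries? The barrier in electronic energy above the separated molecules in the gas phase, always with the saddle point and the minima on both sides as optimised at B3LYP-D3(BJ)/def2-SVP, comes to 15.0 kcal/mol at B3LYP-D3(BJ)/def2-SVP, 12.8 kcal/mol at B3LYP-D3(BJ)/6-31G(d), 18.4 kcal/mol at B3LYP-D3(BJ)/def2-TZVP, 18.2 kcal/mol at M06-2X/6-31G(d) and 21.0 kcal/mol at ωB97M-V/def2-TZVP. Taken one at a time, with B3LYP-D3(BJ)/def2-SVP as the reference, B3LYP-D3(BJ)/6-31G(d)//B3LYP-D3(BJ)/def2-SVP gives a barrier, counted from the separated molecules, that is 2.2 kcal/mol lower, in electronic energy in the gas phase. Next, with B3LYP-D3(BJ)/def2-SVP as the reference, B3LYP-D3(BJ)/def2-TZVP//B3LYP-D3(BJ)/def2-SVP gives a barrier, counted from the separated molecules, that is 3.4 kcal/mol higher, in electronic energy in the gas phase. Then, with B3LYP-D3(BJ)/def2-SVP as the reference, M06-2X/6-31G(d)//B3LYP-D3(BJ)/def2-SVP gives a barrier, counted from the separated molecules, that is 3.2 kcal/mol higher, in electronic energy in the gas phase.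

And the surrounding medium? Going from the gas phase to a conductor-like polarizable continuum model of acetonitrile at B3LYP-D3(BJ)/def2-SVP, in electronic energy, raises the barrier, counted from the separated molecules, by 1.2 kcal/mol. Next, going from the gas phase to the SMD (solvation model based on density) continuum model of acetonitrile at B3LYP-D3(BJ)/def2-SVP, in electronic energy, moves the barrier, counted from the separated molecules, by 0.7 kcal/mol: the two values count as about the same. For the other solvent, going from the gas phase to a conductor-like polarizable continuum model of toluene at B3LYP-D3(BJ)/def2-SVP, in electronic energy, moves the barrier, counted from the separated molecules, by 0.8 kcal/mol: the two values count as about the same. Finally, going from the gas phase to the SMD (solvation model based on density) continuum model of toluene at B3LYP-D3(BJ)/def2-SVP, in electronic energy, lowers the barrier, counted from the separated molecules, by 1.2 kcal/mol.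

Where does the step lead? The path ends with a -21.2 kcal/mol reaction energy between the minima at the two ends of the path, in electronic energy at B3LYP-D3(BJ)/def2-SVP in the gas phase. The calculation also has a -26.0 kcal/mol reaction energy between the minima at the two ends of the path, in electronic energy at ωB97M-V/def2-TZVP//B3LYP-D3(BJ)/def2-SVP in the gas phase. The two sides show a -31.5 kcal/mol reaction energy between the separate, relaxed molecules of the two sides, in electronic energy at ωB97M-V/def2-TZVP//B3LYP-D3(BJ)/def2-SVP in the gas phase. The blind forecast of -28.0 kcal/mol for the reaction energy in electronic energy between the separate, relaxed molecules of the two sides at ωB97M-V/def2-TZVP//B3LYP-D3(BJ)/def2-SVP in the gas phase came out 3.5 kcal/mol too high.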